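Notes to self, reading the groups off the drawing: in `COC(=O)[C:9]#[N+:4][N-:1]C.C[C:8]#[CH:2]>>COC(=O)[c:9]1[n:4][n:1](C)[c:8](C)[cH:2]1`, C9 carries a methyl ester group, N1 carries a methyl group, C8 carries a methyl group and C2 carries a hydrogen. The step drawn here, read from left to right, is a 1,3-dipolar cycloaddition of a nitrile imine to an alkyne.

The left side holds two molecules. The nitrile imine has the chain C9, N4, N1 at its core, with a triple bond between C9 and N4, a formal positive charge on N4 and a formal negative charge on N1. Its partner is propyne, whose triple bond is C2-C8, with C2 as the end carbon. The right side is one molecule, a pyrazole: a five-membered ring of C9, N4, N1, C8 and C2, with no formal charges. Two bonds form. C9-C2 forms between the ester-bearing carbon and the end carbon of propyne, and N1-C8 forms between the methylated nitrogen and the methyl-bearing alkyne carbon. No bond breaks as drawn. Written with localised double bonds, the ring has a double bond at C9-N4 and another at C2-C8, each a triple bond on the left. In the product the two methyl groups stand on neighbouring ring atoms, and the ester group has N4 and C2 as the ring neighbours of its carbon.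

Both levels are run on one set of geometries, from B3LYP-D3(BJ)/def2-SVP; each reaction energy is taken between the separate, relaxed molecules of the two sides; all energies are electronic energies in the gas phase. From B3LYP-D3(BJ)/def2-SVP to B3LYP-D3(BJ)/def2-TZVP this step's reaction energy goes from -113.3 kcal/mol to -104.8 kcal/mol, a shift of +8.5 kcal/mol. Among the 384 steps counted for this class, the shift has its median at +8.7 kcal/mol; +7.9 kcal/mol to +10.2 kcal/mol holds eight of ten; this step, one of those counted, lies inside that span. Given a further step of the class, its reaction energy at B3LYP-D3(BJ)/def2-SVP plus 8.7 kcal/mol stands for the one at B3LYP-D3(BJ)/def2-TZVP; the margin is 1.5 kcal/mol, as far as that span reaches from the median; it is the shift's spread that the margin measures: how near either level comes to the true value is another matter. For this step the rule yields -113.3 kcal/mol plus 8.7 kcal/mol, that is -104.6 kcal/mol; the calculation at B3LYP-D3(BJ)/def2-TZVP has -104.8 kcal/mol; 0.2 kcal/mol apart, inside the margin.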